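A: Start with the drawing, `C[C:5]([CH:9]=[O:8])=[CH2:4]`. C5 carries a methyl group, the methylene end C4 and the aldehyde carbon C9, and C9 carries O8. So C4 and O8 are the two ends of a chain of four atoms.

B: And the product, `C[C:5]1=[CH:9][O:8][CH2:4]1`?

A: A ring of four atoms, made up of three carbons and an oxygen. C4-O8 forms. C5-C4 drops to a single bond, C5-C9 rises to a double bond, and C9-O8 drops to a single bond. The methyl group stays on C5 throughout.

B: What would one say from the structures alone?

A: A forecaster who saw no numbers expected the closure to cost energy. The forecaster reasoned that the small ring with its internal double bond would be costly to build, and that the open chain would give up its conjugation on closing. It reasoned that the opening of the ring should be the easy direction. The forward barrier should then be the opening barrier plus the whole cost of making the ring.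

B: And the place of the saddle point?

A: The forecaster argued that a step so costly in energy should have a transition state like the ring, with C4 and O8 already close. It also pictured one bond forming while the pi bonds shift along with it, so no hidden second event was expected.

B: Then the conventions, please.

A: For the energies, unless something else is named, an energy here is an electronic energy at B3LYP-D3(BJ)/def2-SVP in the gas phase, and a barrier is counted from the minimum at the reactant end of the path. For the bonding, charges are IAO charges and bond orders are Wiberg bond orders in the IAO basis.

B: Where do C4 and O8 stand at the start of the stretch?

A: In the calculation, at 3% of the stretch of the path in which the bonds change the electronic energy at B3LYP-D3(BJ)/def2-SVP in the gas phase is 31.2 kcal/mol above the minimum at the reactant end of the path, with C4-O8 at 2.25 Å (bond order 0.13).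

B: How high is the top?

A: The optimised saddle point, where the reacting atoms form a ring of four atoms, stands for a barrier of 55.4 kcal/mol in electronic energy above the minimum at the reactant end of the path at B3LYP-D3(BJ)/def2-SVP in the gas phase. Single-point energies on the same geometries yield a barrier of 55.1 kcal/mol in electronic energy above the minimum at the reactant end of the path at ωB97M-V/def2-TZVP//B3LYP-D3(BJ)/def2-SVP in the gas phase.

B: Set against the blind number?

A: The blind forecast of 47.0 kcal/mol for the barrier in electronic energy above the minimum at the reactant end of the path at B3LYP-D3(BJ)/def2-SVP in the gas phase came out 8.4 kcal/mol too low.

B: Where on the path is that top?

A: By the calculation, the transition state lies at 50% of the stretch of the path in which the bonds change. As for the new bond itself, C4-O8 reaches half of its change at 45% of that stretch.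

B: That speaks to the position.

A: On the position, the blind forecast that the transition state would be late does not hold: judged by how far the bond changes have come, the transition state is central.

B: Look at the same contact near the product end.

A: There, at 94% of the stretch of the path in which the bonds change the electronic energy at B3LYP-D3(BJ)/def2-SVP in the gas phase is 37.8 kcal/mol above the minimum at the reactant end of the path, with C4-O8 at 1.66 Å (bond order 0.87).

B: Last, the shape of the whole path.

A: The blind forecast that the path would run in one stage holds: along the path the bonds change in one stage.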